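Bonds to make and bonds to give up, by atom label, start from this drawing: `[N-:2]=[N+:9]=[O:3].C/[CH:5]=[CH:7]\C1OCCO1>>C[C@H:5]1[O:3][N:9]=[N:2][C@H:7]1C1OCCO1`. The step drawn here, read from left to right, is a 1,3-dipolar cycloaddition of nitrous oxide to an alkene.

O3-C5 and N2-C7 are the two bonds to make. Nothing is cut outright: O3-N9 drops to a single bond, and C5-C7 drops to a single bond. Nitrous oxide is a chain of three atoms, with N9 in the middle and N2 and O3 at the ends. N9 carries the positive formal charge, N2 the negative one, and both bonds of the chain are drawn double. In the alkene, C5 and C7 each carry one hydrogen. C5 also carries a methyl group. C7 also carries a five-membered cyclic acetal, joined through the carbon between its two oxygens. The methyl group and the acetal stand on the same side of the double bond as drawn. New in the product is the ring of O3, N9, N2, C7 and C5, with the formal charges gone: C5 now bears O3, and C7 now bears N2.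

The two barriers are taken from the separated molecules; one level serves throughout, B3LYP-D3(BJ)/def2-SVP in the gas phase, for geometries and harmonic frequencies too; in this class two molecules meet at the saddle point. Vibrations keep half a quantum each even at absolute zero: the zero-point energy; its change on the way to the saddle point goes into the barrier. The electronic barrier of this step, 20.8 kcal/mol, becomes 21.9 kcal/mol with zero-point energy: the correction amounts to +1.1 kcal/mol. 284 of this class's steps give a median correction of +1.0 kcal/mol; their middle four fifths span +0.7 kcal/mol to +1.2 kcal/mol; the step told here lies inside that range. A margin of 0.3 kcal/mol around the electronic barrier plus 1.0 kcal/mol took in at least four in five of these steps: keep it for a further step. On this step the rule predicts 21.8 kcal/mol, the calculation finds 21.9 kcal/mol, 0.1 kcal/mol away, inside the margin.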